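Start with what sits around the reacting carbons. In `CS[CH:8]=[C:3]=O` the carbon C8 carries a methylthio group and one hydrogen, and it is double-bonded to C3, which in turn is double-bonded to oxygen. In `C1CO[CH:9]=[CH:1]C1` the double bond C1-C9 lies inside a six-membered ring; C9 is attached to the ring oxygen, while C1 is attached to a ring methylene group.

The product `CS[C@@H:8]1[C:3](=O)[C@H:1]2CCCO[C@@H:9]12` tells which bonds must be made. C8-C9 forms and C3-C1 forms, so a four-membered carbon ring closes, fused to the oxygen-containing six-membered ring. C8-C3 drops to a single bond, C1-C9 drops to a single bond, and C3 keeps its carbonyl oxygen. The sulfur-bearing carbon ends up next to the oxygen-bearing carbon.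

The saddle point for this step and the minima on both sides of it were optimised at B3LYP-D3(BJ)/def2-SVP in the gas phase. The other two levels are single points on those structures. For somebody who wants to quote a barrier for this ring closure, the open questions are practical ones. How far does the number depend on the level it is quoted at? What does the dispersion term contribute to it? What does the reaction energy look like at each of the three levels?

A word on conventions before any energy: unless something else is named, an energy here is an electronic energy at B3LYP-D3(BJ)/def2-SVP in the gas phase, and a barrier is counted from the separated molecules.

The shifts come before the barriers. For the dispersion term, the calculation finds that at B3LYP-D3(BJ)/def2-SVP, in electronic energy, the D3(BJ) dispersion term lowers the barrier, counted from the separated molecules, by 7.0 kcal/mol. For the third level, in electronic energy in the gas phase, the change from B3LYP-D3(BJ)/def2-SVP to PBE0-D3(BJ)/def2-TZVP//B3LYP-D3(BJ)/def2-SVP moves the barrier, counted from the separated molecules, by 0.0 kcal/mol, which counts as about the same.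

Now the barriers themselves: the barrier in electronic energy above the separated molecules in the gas phase, always with the saddle point and the minima on both sides as optimised at B3LYP-D3(BJ)/def2-SVP, comes to 11.6 kcal/mol at B3LYP-D3(BJ)/def2-SVP, 18.6 kcal/mol at B3LYP/def2-SVP and 11.5 kcal/mol at PBE0-D3(BJ)/def2-TZVP.

That leaves the energy of the ring closure as a whole. With the geometry's own level the cyclobutanone product has a reaction energy in electronic energy between the separate, relaxed molecules of the two sides at B3LYP-D3(BJ)/def2-SVP in the gas phase that comes to -24.1 kcal/mol. Leaving the dispersion term out gives a reaction energy in electronic energy between the separate, relaxed molecules of the two sides at B3LYP/def2-SVP//B3LYP-D3(BJ)/def2-SVP in the gas phase that comes to -16.8 kcal/mol. The third level gives a reaction energy in electronic energy between the separate, relaxed molecules of the two sides at PBE0-D3(BJ)/def2-TZVP//B3LYP-D3(BJ)/def2-SVP in the gas phase that comes to -26.2 kcal/mol.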